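`FC(F)(F)[C:6]#[CH:1].C[S:3][OH:2]>>C[S@@:3](/[CH:1]=[CH:6]/C(F)(F)F)=[O:2]`

`CO[C:6]#[CH:1].C[S:3][OH:2]>>CO/[CH:6]=[CH:1]/[S@:3](C)=[O:2]`

The two reactions drawn here belong to one class: read from left to right, each is a syn addition of a sulfenic acid to an alkyne over five centres, giving the vinyl sulfoxide.

The single change between the two structures is the group on C6 of the alkyne: a trifluoromethyl group in the trifluoromethyl member, a methoxy group in the methoxy member. That group sits directly on a reacting atom, one of the two alkyne carbons. The other alkyne carbon, C1, bears a hydrogen of its own and no further group. The partner is the same in both reactions: a sulfenic acid with a methyl group on S3, with S3 joined to O2 and O2 joined to H2. Two bonds form, C6-H2 and C1-S3, and one breaks, O2-H2, while C6-C1 is triple in the alkyne and double in the product, and S3-O2 goes from single to double. Each product is a vinyl sulfoxide, in which S3 holds its methyl group, O2 and C1, and C6 holds the former H2 and the varied group.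

Both members' barriers are counted from the separated molecules; the level B3LYP-D3(BJ)/def2-SVP and the gas phase apply to every barrier here; two barriers that lie 1.0 kcal/mol or less apart count as too close to call; no structure is optimised anew for the other kind of energy: geometries and harmonic frequencies are those of B3LYP-D3(BJ)/def2-SVP; the free energies are for 298.15 K, each molecule taken as an ideal gas at 1 atm; two freely moving molecules have become one body at the saddle point, which trades translation and rotation for vibration, and the free energy counts this trade where the electronic energy does not. In electronic energy one finds a barrier of 3.3 kcal/mol for the trifluoromethyl member and of 9.1 kcal/mol for the methoxy member; the trifluoromethyl member's is the lower by 5.8 kcal/mol. The trifluoromethyl member comes to a barrier of 14.1 kcal/mol in free energy, the methoxy member to one of 20.5 kcal/mol: the two lie 6.4 kcal/mol apart, and the trifluoromethyl member has the lower barrier. The change from electronic energy to free energy moves the trifluoromethyl member's barrier by +10.8 kcal/mol and the methoxy member's by +11.4 kcal/mol; the methoxy member's barrier less the trifluoromethyl member's makes a gap of +5.8 kcal/mol before the change and of +6.4 kcal/mol after, a move of 0.6 kcal/mol. Over 274 counted pairs, made of 197 reactions of this class, 10.3 kcal/mol is the median size of a barrier's move and 0.3 kcal/mol that of a gap's; eight of ten gaps move by 0.7 kcal/mol or less; the order that is called in electronic energy, in 119 pairs, stands in free energy in 101, is turned round in none and is too close to call in 18; the count takes in this pair too. If a further pair of this class is in question, carry the gap over from electronic energy to free energy unchanged and allow 0.7 kcal/mol, which covers eight cases of ten; the barriers themselves move at least twice as far: 10.3 kcal/mol in the median against 0.3 kcal/mol; what is counted is what the change of the kind of energy does to a pair's gap, not the error of the harmonic treatment. Worked on this pair: a move of 0.6 kcal/mol, within the allowance of 0.7 kcal/mol; the order of the two holds, with the trifluoromethyl member the lower in electronic energy as in free energy.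

How often such an estimate holds was counted on some computed cases of the class; for further cases it may hold less often.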